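Take the drawing, `CC(C)[C:6]#[N+:4][N-:5]/[C:3](C)=[N:2]/C1CC1>>CC(C)[c:6]1[n:2](C2CC2)[c:3](C)[n:5][n:4]1`, and look at what sits on the reacting atoms. C6 carries an isopropyl group and is triply bonded to N4. N2 carries a cyclopropyl group and is doubly bonded to C3, and C3 carries a methyl group. N5, with the formal negative charge, links C3 to N4, which holds the formal positive charge.

As drawn, from left to right, this step is a ring closure of an N-imidoyl nitrile imine to a 4H-1,2,4-triazole.

What has to change? You join two atoms: C6-N2 forms. The product, `C[c:3]1[n:5][n:4][c:6](C(C)C)[n:2]1C1CC1`, has a five-membered ring. Now redraw the remaining bonds. C3-N2 drops to a single bond, N5-C3 rises to a double bond, and the triple bond C6-N4 becomes a double bond. Nothing in the drawing tells you how much of this has happened at the saddle point, or how high that point lies. So let us ask, one question at a time.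

How far apart are C6 and N2 at the transition state? The optimised structure has C6-N2 at 2.48 Å at the transition state, against C6-N2 at 1.39 Å at the product end of the path.

Before we go on to bonding, a note: charges are IAO charges and bond orders are Wiberg bond orders in the IAO basis, at B3LYP-D3(BJ)/def2-SVP. How far has the new bond come? The calculation assigns a bond order of 0.19 for C6-N2 at the transition state, and C6-N2 has covered 11% of the way to its product bond order. And the three bonds you redrew? At that saddle point they carry a bond order of 2.23 for C6-N4, a bond order of 1.69 for C3-N2 and a bond order of 1.16 for N5-C3.

What happens to the charges on the two atoms being joined? C6 starts with a charge of 0.04 e on C6 at the reactant end of the path and reaches a charge of 0.11 e on C6 at the transition state. N2 starts with a charge of -0.37 e on N2 at the reactant end of the path and reaches a charge of -0.35 e on N2 at the transition state.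

Where does all this place the saddle point on the path? This is an early transition state, and the path runs in one stage.

Now you can turn to energies. For these, unless the sentence names something else, read every energy as free energy (low modes after Grimme, 1 atm) at PBE0-D3(BJ)/def2-TZVP on geometries from B3LYP-D3(BJ)/def2-SVP in the gas phase and every barrier as measured from the minimum at the reactant end of the path. How high is the climb? It comes out as a barrier that comes to 5.0 kcal/mol above the minimum at the reactant end of the path, in free energy (low modes after Grimme, 1 atm) at PBE0-D3(BJ)/def2-TZVP//B3LYP-D3(BJ)/def2-SVP in the gas phase.

And where does the step end? For the whole step, the calculation arrives at a reaction energy that comes to -50.5 kcal/mol between the minima at the two ends of the path, in free energy (low modes after Grimme, 1 atm) at PBE0-D3(BJ)/def2-TZVP//B3LYP-D3(BJ)/def2-SVP in the gas phase.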